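The forecaster thought at once of a single coupled event at a nitrogen carrying both a negative charge and a bromine atom. The reaction as drawn is `CC(C)(C)c1cc[c:2]([C:7](=[O:4])[N-:8][Br:9])cc1>>CC(C)(C)c1cc[c:2]([N:8]=[C:7]=[O:4])cc1.[Br-:9]`. As drawn, from left to right, this step is a Hofmann rearrangement of an N-haloamide anion to an isocyanate and a halide ion. In the anion, the ring is joined through C2 to the carbonyl carbon C7, which also bears O4 and N8, and N8 bears Br9. The tert-butyl group stands para to C2. Reading the two sides against each other, C2-C7 breaks, C2-N8 forms and N8-Br9 breaks, all in the same step, while C7-N8 rises to a double bond.

The forecaster reasoned that an aryl group should migrate well. Its ipso carbon could bridge the origin carbon and the receiving nitrogen, and the ring's pi system should ease the partial positive character developing at the migration terminus. The tert-butyl group was thought to enrich the ring slightly and to ease the barrier against plain phenyl. The anionic nitrogen should push electron density toward the departing bromide. The forecaster judged bromide a good leaving group, and the surrounding medium should solvate it as it left. The forecaster concluded with a single estimate for the barrier from these points. The forecaster pictured the nitrogen-bromine bond as strongly stretched at the transition state, since the loss of bromide should drive the event. The new C2-N8 bond should be only partly formed, with C2 bridging C7 and N8. Bond breaking ahead of bond making and a strongly favourable overall step should place the transition state before the midpoint. The bridging geometry should keep it from being very early, and the forecaster concluded that it would be central.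

The energies come next. Unless something else is named, an energy here is an electronic energy at ωB97M-V/def2-TZVP on geometries from B3LYP-D3(BJ)/ma-def2-SVP (with p functions on hydrogen) in a conductor-like polarizable continuum model of water, and a barrier is counted from the reactant at its lowest located minimum; the geometries were optimised in that medium too. The step as a whole carries a reaction energy in electronic energy between the separate, relaxed molecules of the two sides at ωB97M-V/def2-TZVP//B3LYP-D3(BJ)/ma-def2-SVP (with p functions on hydrogen) in a conductor-like polarizable continuum model of water that comes to -38.1 kcal/mol. The climb to the saddle point is a barrier in electronic energy above the reactant at its lowest located minimum at ωB97M-V/def2-TZVP//B3LYP-D3(BJ)/ma-def2-SVP (with p functions on hydrogen) in a conductor-like polarizable continuum model of water that comes to 18.7 kcal/mol. The blind forecast of 20.0 kcal/mol for the barrier in electronic energy above the reactant at its lowest located minimum at ωB97M-V/def2-TZVP//B3LYP-D3(BJ)/ma-def2-SVP (with p functions on hydrogen) in a conductor-like polarizable continuum model of water was 1.3 kcal/mol too high, which counts as a hit.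

The structure at the top of the climb has a single imaginary frequency of 428i cm-1. The distances begin with the bond to bromine. The reactant has an N8-Br9 distance of 1.94 Å at the reactant end of the path. The saddle point then has an N8-Br9 distance of 2.56 Å at the transition state. The forecast of 2.50 Å for N8-Br9 was 0.06 Å too short, which counts as a hit. For the new bond to the ring, the optimised structure has a C2-N8 distance of 1.94 Å. The forecast of 2.00 Å for C2-N8 was 0.06 Å too long, which counts as a hit. The product completes this bond with a C2-N8 distance of 1.39 Å at the product end of the path. The ring's old bond to the carbonyl carbon shows a C2-C7 distance of 1.52 Å at the reactant end of the path, and the saddle point then has a C2-C7 distance of 1.60 Å at the transition state.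

How far has each bond come? Charges are IAO charges and bond orders are Wiberg bond orders in the IAO basis, at B3LYP-D3(BJ)/ma-def2-SVP (with p functions on hydrogen). The two bonds to the ring carbon show a bond order of 0.34 for C2-N8 at the transition state and a bond order of 0.69 for C2-C7, and the link to bromine shows a bond order of 0.32 for N8-Br9. The two remaining bonds at C7 show a bond order of 1.64 for C7-N8 and a bond order of 1.56 for C7-O4. Bromine begins with a charge of -0.08 e on Br9 at the reactant end of the path and stands at a charge of -0.70 e on Br9 at the transition state. Nitrogen carries a charge of -0.58 e on N8 at the reactant end of the path and then a charge of -0.36 e on N8 at the transition state. The motion over the saddle point is shared out: C2-N8 makes up 51% of the stretching of the three forming and breaking bonds in the imaginary mode, while N8-Br9 makes up 44% of the stretching of the three forming and breaking bonds in the imaginary mode. C2-C7 makes up 5% of the stretching of the three forming and breaking bonds in the imaginary mode. In terms of progress, N8-Br9 has made 65% of its change in bond order at the transition state, whereas C2-N8 has made 32% of its change in bond order. C2-C7 has made 28% of its change in bond order. N8-Br9 is further along than C2-N8 at the transition state, and at the transition state, N8-Br9 is further along than C2-C7. On average the three forming and breaking bonds stand at 42% of their change in bond order at the transition state, with a synchronicity of 0.71 at the transition state. Along the path the bonds change in one stage. On the position of the saddle point along the reaction, the blind forecast that the transition state would be central holds: the saddle point is central.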